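Which number do I quote as the barrier of this step?

Begin with the labels in `F[C:2]F.C[C:4](C)=[CH:1]C1CC1>>C[C:4]1(C)[C:2](F)(F)[C@@H:1]1C1CC1`: two bonds form, C2-C4 and C2-C1, and C4-C1 drops to a single bond. In the carbene `F[C:2]F`, C2 carries two fluorines and has no other neighbour. In the alkene `C[C:4](C)=[CH:1]C1CC1`, C4 and C1 are the two ends of the double bond; C4 holds two methyl groups, and C1 holds a hydrogen and the cyclopropyl group. Both C4 and C1 are bonded to C2 in the product. The drawn product holds two three-membered rings.

The step drawn here, read from left to right, is an addition of a singlet carbene to an alkene (cyclopropanation).

Your question has two parts. What kind of energy is being quoted for the saddle point? And from which zero is its height counted? Keep one thing in mind as we go: the structures stay the same throughout, and each new figure is another way of reading that same saddle point.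

We need a convention before any figure: unless the sentence names something else, read every energy as electronic energy at ωB97M-V/def2-TZVP on geometries from B3LYP-D3(BJ)/def2-SVP in the gas phase and every barrier as measured from the separated molecules. Read that way, the step has a barrier of 6.0 kcal/mol at ωB97M-V/def2-TZVP//B3LYP-D3(BJ)/def2-SVP in the gas phase, in electronic energy, above the separated molecules.

Now walk through the kinds of energy in turn, beginning from that bare electronic energy. The next kind brings a barrier of 7.3 kcal/mol at ωB97M-V/def2-TZVP//B3LYP-D3(BJ)/def2-SVP in the gas phase, in electronic energy with zero-point energy, above the separated molecules. After that comes a barrier of 6.6 kcal/mol at ωB97M-V/def2-TZVP//B3LYP-D3(BJ)/def2-SVP in the gas phase, in enthalpy, above the separated molecules. The next stop is a barrier of 19.2 kcal/mol at ωB97M-V/def2-TZVP//B3LYP-D3(BJ)/def2-SVP in the gas phase, in free energy (harmonic, 1 atm), above the separated molecules. Another treatment of the low modes brings a barrier of 19.5 kcal/mol at ωB97M-V/def2-TZVP//B3LYP-D3(BJ)/def2-SVP in the gas phase, in free energy (low modes after Grimme, 1 atm), above the separated molecules.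

One term remains to be settled. A standard state is the reference concentration or pressure to which a free energy refers each species. With that reference changed, the harmonic treatment shows a barrier of 17.4 kcal/mol at ωB97M-V/def2-TZVP//B3LYP-D3(BJ)/def2-SVP in the gas phase, in free energy (harmonic, 1 M), above the separated molecules. The other treatment of the low modes shows a barrier of 17.6 kcal/mol at ωB97M-V/def2-TZVP//B3LYP-D3(BJ)/def2-SVP in the gas phase, in free energy (low modes after Grimme, 1 M), above the separated molecules.

Now for the second part of your question. Up to here every figure has started from the separated molecules. The two partners also form a complex, and that minimum is a zero of its own. That second zero gives a barrier of 10.0 kcal/mol at ωB97M-V/def2-TZVP//B3LYP-D3(BJ)/def2-SVP in the gas phase, in electronic energy, above the complex of the two partners. Among the free energies, it gives a barrier of 12.4 kcal/mol at ωB97M-V/def2-TZVP//B3LYP-D3(BJ)/def2-SVP in the gas phase, in free energy (harmonic, 1 atm), above the complex of the two partners.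

How far apart do the two zeros lie? Counted from the complex of the two partners the barrier in electronic energy at B3LYP-D3(BJ)/def2-SVP in the gas phase is 6.6 kcal/mol higher than counted from the separated molecules. The depth of the complex is no sharp number here: in a double-zeta basis close partners borrow each other's basis functions, and that lowers both the complex and the transition state by a few kcal/mol against the separated molecules.

Where does the step lead? The step shows a reaction energy of -45.4 kcal/mol at ωB97M-V/def2-TZVP//B3LYP-D3(BJ)/def2-SVP in the gas phase, in electronic energy, between the minima at the two ends of the path. The path has a reaction energy of -47.9 kcal/mol at B3LYP-D3(BJ)/def2-SVP in the gas phase, in electronic energy, between the minima at the two ends of the path.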